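A: The forecaster saw the structures, the bonds that change, the level and the medium, and it saw no number of the calculation. The step as drawn is `C[CH:8](C)[CH2:9][O:3]N>>C[C:8](C)([O:3]N)[CH3:9]`.

B: What can anyone read off that drawing?

A: Four atoms take part: C8, C9, H8 and O3. In the reactant H8 is bound to the tertiary carbon C8, and the group bound through O3 stands on the primary carbon C9. In the product the two have changed places. C9-H8 and C8-O3 form, and C8-H8 and C9-O3 break.

B: How did the forecaster read that exchange?

A: The forecaster reasoned that both groups would cross the same carbon-carbon bond at once. It pictured H8 and O3 each bridging that bond between the two carbons. The forecaster argued that no bond would break completely before its replacement began to form.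

B: And the cost of that arrangement?

A: The forecaster thought that stretching a carbon-hydrogen bond and a carbon-oxygen bond at once would be very costly. It reasoned that the oxygen would tolerate a three-centre geometry poorly. The barrier should reflect both costs.

B: Where would it put the saddle point?

A: The forecaster reasoned that an exchange of two groups across one bond would be symmetric, so the transition state should be central.

B: And the distances?

A: The forecaster pictured H8 at a typical bridging distance from C9. It pictured O3 at a typical bridging distance from C8, and that distance should be the greater of the two.

B: Then to the calculation. What do the breaking bonds start from?

A: At the reactant end of the path the optimised structure has C8-H8 at 1.11 Å at the reactant end of the path and C9-O3 at 1.42 Å.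

B: How far have they stretched at the saddle point?

A: The calculation reaches C8-H8 at 1.58 Å at the transition state and C9-O3 at 2.02 Å.

B: Now the forming bonds, the hydrogen side.

A: The saddle point places C9-H8 at 1.43 Å. The forecast of 1.35 Å for C9-H8 was 0.08 Å too short, which counts as a hit. The finished bond stands as C9-H8 at 1.10 Å at the product end of the path.

B: And the oxygen side?

A: Here the structure has C8-O3 at 2.35 Å at the transition state. The forecast of 1.95 Å for C8-O3 was 0.40 Å too short. The product carries C8-O3 at 1.44 Å at the product end of the path.

B: How high is that saddle point in energy?

A: The level is ωB97M-V/def2-TZVP//B3LYP-D3(BJ)/def2-SVP in the gas phase and the energies are given in electronic energy, unless something else is named; a barrier is counted from the minimum at the reactant end of the path. The balance of the whole step is a reaction energy in electronic energy between the minima at the two ends of the path at ωB97M-V/def2-TZVP//B3LYP-D3(BJ)/def2-SVP in the gas phase that comes to -7.3 kcal/mol. On the way the reactant has to pass a 95.1 kcal/mol barrier in electronic energy above the minimum at the reactant end of the path at ωB97M-V/def2-TZVP//B3LYP-D3(BJ)/def2-SVP in the gas phase. The blind forecast of 64.0 kcal/mol for the barrier in electronic energy above the minimum at the reactant end of the path at ωB97M-V/def2-TZVP//B3LYP-D3(BJ)/def2-SVP in the gas phase was 31.1 kcal/mol too low.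

B: What do the charges do on the way to the saddle point?

A: By bond order is meant the Wiberg bond order in the IAO basis, by charge the IAO charge, at B3LYP-D3(BJ)/def2-SVP. For the receiving carbon the calculation sets a charge of -0.09 e on C8 at the reactant end of the path beside a charge of 0.19 e on C8 at the transition state. For the oxygen it sets a charge of -0.33 e on O3 at the reactant end of the path beside a charge of -0.58 e on O3 at the transition state. The migrating hydrogen has a charge of 0.11 e on H8 at the reactant end of the path beside a charge of 0.01 e on H8 at the transition state.

B: And how far has each bond come?

A: The bond order of C9-H8 at the transition state, 0.44, is larger than that of C8-O3, 0.20, and the bond order of C8-H8 at the transition state, 0.32, and that of C9-O3, 0.29, are about the same. C9-H8 stands at 46% of its change in bond order at the transition state, and C8-O3 stands at 18% of its change in bond order. C8-H8 stands at 66% of its change in bond order, and C9-O3 stands at 71% of its change in bond order. At the transition state, C8-O3 is less advanced than C9-O3.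

B: All four at once?

A: On average the four forming and breaking bonds stand at 50% of their change in bond order at the transition state. The path runs in one stage, with a synchronicity of 0.76 at the transition state.

B: Which leaves the position of the saddle point on the path.

A: On that position, the blind forecast that the transition state would be central holds: the saddle point is central.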